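`C/[N+:5]([CH2-:9])=[CH:8]\C#N.FC(F)(F)[CH:6]=[CH2:2]>>C[N:5]1[CH2:9][CH2:2][C@H:6](C(F)(F)F)[C@H:8]1C#N`

`C/[N+:5]([CH2-:9])=[CH:8]\C#N.C[CH:6]=[CH2:2]>>C[N:5]1[CH2:9][CH2:2][C@H:6](C)[C@H:8]1C#N`

One class holds both reactions shown: taken from left to right as drawn, either one is a 1,3-dipolar cycloaddition of an azomethine ylide to an alkene.

The trifluoromethyl member and the methyl member have the same azomethine ylide on the left-hand side. In it, N5 carries a methyl group, a single bond to C9 and a double bond to C8. C9 is a methylene end with a negative charge, N5 bears a positive charge, and C8 carries a cyano group. Beside the ylide stands the alkene, with its double bond between C6 and C2, and C2 is a methylene end. On the right-hand side of each reaction stands one neutral molecule, a five-membered ring made up of N5, C9, C2, C6 and C8. The ring has two bonds that the left-hand side lacks: C8-C6 forms, and C9-C2 forms. C6-C2 drops to a single bond. The carbon-nitrogen double bond of the ylide is a single bond in the ring, and both formal charges are gone. The one group that differs stands on C6: a trifluoromethyl group in the trifluoromethyl member, a methyl group in the methyl member. On both sides of each reaction it sits directly on C6, an atom whose bonds change.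

Lower means more negative or less positive, and a lower member is named only where the two differ by more than 1.0 kcal/mol; the four reaction energies are electronic energies, computed at B3LYP-D3(BJ)/def2-SVP; in the solvent model no structure is relaxed again: reactants and products stand as optimised in the gas phase; right-hand side less left-hand side, taken between the separate, relaxed molecules of the two sides: that is either member's reaction energy.

For the reaction energy in the gas phase the calculation returns -59.9 kcal/mol for the trifluoromethyl member and -57.7 kcal/mol for the methyl member: the trifluoromethyl member is lower in reaction energy by 2.2 kcal/mol.

In a conductor-like polarizable continuum model of acetonitrile, -55.0 kcal/mol is computed as the reaction energy of the trifluoromethyl member, -52.8 kcal/mol as that of the methyl member: a difference of 2.2 kcal/mol, and the trifluoromethyl member lies lower.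

Run the methyl member's reaction forwards and the trifluoromethyl member's backwards, on paper: the energy of that exchange is the methyl member's reaction energy less the trifluoromethyl member's.

The trifluoromethyl member's reaction energy shifts by +4.9 kcal/mol between the gas phase and the conductor-like model of acetonitrile; the methyl member's shifts by +4.9 kcal/mol; the difference is +2.2 kcal/mol both times: unchanged to the tenth.

From 354 reactions of this class 381 pairs were formed and counted: signs aside, the median is 4.3 kcal/mol for a reaction energy's shift and 0.5 kcal/mol for a difference's change, and 1.0 kcal/mol bounds the change in eight pairs out of ten; 298 pairs can be ranked in the gas phase, and in the conductor-like model of acetonitrile the ranking is unchanged in 280, reversed in none and lost, as too close, in 18; this pair was itself counted.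

If the pair is a new one of this class, take the difference as it stands in the gas phase and use that value in the conductor-like model of acetonitrile: eight pairs out of ten stay within 1.0 kcal/mol; the lower member stays the lower in 280 of 298 pairs that can be ranked; one reaction energy alone shifts by 4.3 kcal/mol in the median, at least double the 0.5 kcal/mol of a difference; the 1.0 kcal/mol reflects how the differences scatter, not how accurate the continuum model is.

In this pair the difference is the same to the tenth at both settings, within the rule's 1.0 kcal/mol; the trifluoromethyl member stays the lower member, in the gas phase and in the conductor-like model of acetonitrile.

How often such an estimate holds was counted on some computed cases of the class; for further cases it may hold less often.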